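What exactly sits on the reacting atoms? The drawing has to answer that before anything else: `C/[N+:6]([CH2-:5])=[CH:8]\[C:2](C)=O.COC(=O)O[CH:1]=[CH2:3]>>COC(=O)O[C@H:1]1[CH2:5][N:6](C)[C@H:8]([C:2](C)=O)[CH2:3]1`. C8 carries an acetyl group through C2, while C5 is a methylene end. N6 stands between them and bears a methyl group. On the other partner, C1 bears the methoxycarbonyloxy group and C3 is a methylene end. The bonds C8-C3 and C5-C1 form. The drawn product holds a five-membered ring with one nitrogen in it.

The step drawn here, read from left to right, is a 1,3-dipolar cycloaddition of an azomethine ylide to an alkene.

What could be concluded from the structures alone? The forecaster thought the enol carbonate only modestly activated. It reasoned that the acetyl group would stabilise the ylide and so raise the barrier. For the reaction energy, the forecaster reasoned that two carbon-carbon single bonds would replace two weaker pi interactions. It expected relief of the ylide's charge separation to help as well. It also expected the lost conjugation of the acetyl group to offset part of this.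

A sceptic must now ask which barrier is meant, since one saddle point can carry several numbers. The level is ωB97M-V/def2-TZVP//B3LYP-D3(BJ)/def2-SVP in the gas phase, the energies are given in electronic energy and a barrier is counted from the separated molecules, unless something else is named. The calculation places the saddle point at a 3.7 kcal/mol barrier at ωB97M-V/def2-TZVP//B3LYP-D3(BJ)/def2-SVP in the gas phase, in electronic energy, above the separated molecules. The blind forecast of 14.0 kcal/mol for the barrier in electronic energy above the separated molecules at ωB97M-V/def2-TZVP//B3LYP-D3(BJ)/def2-SVP in the gas phase lies 10.3 kcal/mol over the calculated value.

What happens once the vibrations are counted? The zero-point correction brings a 4.9 kcal/mol barrier at ωB97M-V/def2-TZVP//B3LYP-D3(BJ)/def2-SVP in the gas phase, in electronic energy with zero-point energy, above the separated molecules. Does thermal enthalpy alter the picture? Going from electronic energy to enthalpy at B3LYP-D3(BJ)/def2-SVP in the gas phase moves the barrier, counted from the separated molecules, by 0.8 kcal/mol: the two values count as about the same. And free energy? Going from electronic energy to free energy (harmonic, 1 atm) at B3LYP-D3(BJ)/def2-SVP in the gas phase raises the barrier, counted from the separated molecules, by 13.8 kcal/mol. Do the low modes matter at that pressure? Their treatment yields an 18.7 kcal/mol barrier at ωB97M-V/def2-TZVP//B3LYP-D3(BJ)/def2-SVP in the gas phase, in free energy (low modes after Grimme, 1 atm), above the separated molecules.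

One question remains: at what reference is a free energy quoted? A standard state is the agreed reference at which each species is counted: for dissolved molecules a concentration of unit molarity, for a gas a fixed pressure. On the molar reference the harmonic treatment yields a 15.6 kcal/mol barrier at ωB97M-V/def2-TZVP//B3LYP-D3(BJ)/def2-SVP in the gas phase, in free energy (harmonic, 1 M), above the separated molecules. The same reference with the Grimme treatment brings a 16.8 kcal/mol barrier at ωB97M-V/def2-TZVP//B3LYP-D3(BJ)/def2-SVP in the gas phase, in free energy (low modes after Grimme, 1 M), above the separated molecules.

Where does the step lead? The two sides differ by a -61.9 kcal/mol reaction energy at ωB97M-V/def2-TZVP//B3LYP-D3(BJ)/def2-SVP in the gas phase, in electronic energy, between the separate, relaxed molecules of the two sides. The blind forecast of -44.0 kcal/mol for the reaction energy in electronic energy between the separate, relaxed molecules of the two sides at ωB97M-V/def2-TZVP//B3LYP-D3(BJ)/def2-SVP in the gas phase lies 17.9 kcal/mol over the calculated value. The path's own ends show a -53.7 kcal/mol reaction energy at ωB97M-V/def2-TZVP//B3LYP-D3(BJ)/def2-SVP in the gas phase, in electronic energy, between the minima at the two ends of the path. Their counterpart is a -42.5 kcal/mol reaction energy at B3LYP-D3(BJ)/def2-SVP in the gas phase, in electronic energy, between the minima at the two ends of the path.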